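Which groups sit on the reacting atoms as drawn? In `N[C:9](OC[NH:3][C:2](=O)O)=[CH2:1]>>N[C:9]1([C:2](=O)O)OC[NH:3][CH2:1]1`, C9 carries an amino group and a chain oxygen and is double-bonded to the terminal methylene carbon C1, while N3 carries one hydrogen, a methylene link to that oxygen, and the carboxyl carbon C2. A carbon-carbon bond forms, a carbon-nitrogen bond forms, a carbon-nitrogen bond breaks and a carbon-carbon double bond becomes a single bond: this step and the other members of its class, steps that start from one molecule, taken from two public data sets and computed anew, share this pattern of bonds. For the class it counts which bonds change and which of them share an atom, nothing else in the molecule; no member has more than 10 non-hydrogen atoms.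

How are the reacting ends joined in the reactant? `[CH2:1]=[C:9](N)OC[NH:3][C:2](=O)O` is one open chain: C9, the oxygen, a methylene carbon and N3 stand in a row, with C1 attached to C9 at one end and C2 attached to N3 at the other. C2 bears a carbonyl oxygen and a hydroxyl group.

Which bonds change? N3-C2 breaks and C2-C9 forms: the carboxyl group leaves nitrogen for C9. N3-C1 forms in the same step, and C9-C1 drops to a single bond. At the saddle point the reacting atoms C1, C2, N3 and C9 form a ring of four atoms.

What is new in the product? `N[C:9]1([C:2](=O)O)[CH2:1][NH:3]CO1` has a five-membered ring of C9, the oxygen, the methylene carbon, N3 and C1. C9 now bears the amino group and the carboxyl group as well as its two ring bonds, and N3 is a ring amine.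

Geometries from B3LYP-D3(BJ)/def2-SVP; on them electronic energies in the gas phase, barriers from the minimum at the reactant end of the path. From B3LYP/def2-SVP to B3LYP-D3(BJ)/def2-SVP this step's barrier goes from 89.8 kcal/mol to 87.3 kcal/mol: by -2.5 kcal/mol. The 182 steps of its class computed alike show -0.7 kcal/mol in the median for that change, eight of ten between -1.8 kcal/mol and +0.2 kcal/mol: this step lies under the lower end of that span. Here the allowance outweighs the class's median move, -0.7 kcal/mol; for a next step of this class computed alike, add the class's median to its barrier at B3LYP/def2-SVP and allow 1.1 kcal/mol either way for the barrier at B3LYP-D3(BJ)/def2-SVP: the sum lay that near in eight of ten or more of the steps counted. Two distances for this step: 2.5 kcal/mol between its barriers at B3LYP/def2-SVP and at B3LYP-D3(BJ)/def2-SVP as they stand, 1.8 kcal/mol once the median is added (89.1 kcal/mol): the latter is outside the allowance. The 182 steps counted include this step.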